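Faced with `[H]/N=[CH:2]/[N:5]=[C:7](/N)[CH:1]=O>>N[C:7]#[N:5].[H]/N=[CH:2]/[CH:1]=O`, the forecaster thought of one molecule coming apart in a single fragmentation. The drawing shows C7 carrying C1 and an amino group, with a double bond to N5, and N5 joined to C2. In this step C1-C2 forms, C7-C1 and C2-N5 break, and C7-N5 rises to a triple bond. At the transition state the reacting atoms C1, C2, N5 and C7 form a ring of four atoms.

The forecaster pictured a metathesis-like cycloreversion with more bonds lost than made. It reasoned that the strong triple bond and the conjugation of the amino group with the new cyano group should pay back part of that cost. The forecaster argued that a four-centre array should be electronically awkward unless lone pairs offered help. It reasoned that the lone pair on N5 could help build the triple bond while the link to C2 dissolved. The forecaster thought the imine nitrogen on C2 could support developing charge at C2. The barrier should therefore sit below that of a purely hydrocarbon four-centre process. Even so, the forecaster expected a costly step because two bonds would have to give way before the cyano stabilization arrived.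

The same reading was carried over to the geometry. The forecaster reasoned that one bond forming against two breaking should leave both old bonds partly severed. It judged that C2-N5 should be clearly stretched as triple-bond character grew at N5. The forecaster expected C7-C1 to break with less assistance and to stay shorter than C2-N5 yet clearly stretched. The forecaster concluded that a partly formed C1-C2 beside two partly broken bonds should place the transition state midway along the path, a central one.

The energies of the calculation need a common footing. Energies are given in electronic energy at ωB97M-V/def2-TZVP//B3LYP-D3(BJ)/def2-SVP in the gas phase, unless something else is named, and a barrier is counted from the minimum at the reactant end of the path. The step as a whole carries a reaction energy of 15.5 kcal/mol in electronic energy between the minima at the two ends of the path at ωB97M-V/def2-TZVP//B3LYP-D3(BJ)/def2-SVP in the gas phase. Now the climb to the saddle point. Keeping the structures of the saddle point and of the minima on both sides as B3LYP-D3(BJ)/def2-SVP gave them, the barrier in electronic energy above the minimum at the reactant end of the path in the gas phase is 96.1 kcal/mol at B3LYP-D3(BJ)/def2-SVP, 98.4 kcal/mol at M06-2X/def2-TZVP and 97.4 kcal/mol at ωB97M-V/def2-TZVP. The blind forecast of 45.0 kcal/mol for the barrier in electronic energy above the minimum at the reactant end of the path at ωB97M-V/def2-TZVP//B3LYP-D3(BJ)/def2-SVP in the gas phase came out 52.4 kcal/mol too low.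

The geometry of that saddle point can be read bond by bond, starting from the carbon-carbon bond that breaks. The optimised structures have C7-C1 measuring 1.52 Å at the reactant end of the path, and then C7-C1 measuring 1.58 Å at the transition state. The forecast of 1.86 Å for C7-C1 came out 0.28 Å too long. For the other breaking bond the path holds C2-N5 measuring 1.37 Å at the reactant end of the path, and then C2-N5 measuring 2.01 Å at the transition state. The forecast of 1.92 Å for C2-N5 came out 0.09 Å too short, which counts as a hit. The forming bond appears as C1-C2 measuring 1.74 Å, set against C1-C2 measuring 1.49 Å at the product end of the path. C1-C2 at the transition state, 1.74 Å, is longer than C7-C1, 1.58 Å.

How far each bond has come is a separate question from where the atoms stand. Charges are IAO charges and bond orders are Wiberg bond orders in the IAO basis, at B3LYP-D3(BJ)/def2-SVP. The saddle point has a bond order of 0.63 for C1-C2 at the transition state, a bond order of 0.76 for C7-C1 and a bond order of 0.34 for C2-N5. Alongside these stands a bond order of 1.83 for C7-N5. The bond order of C2-N5 at the transition state, 0.34, is smaller than that of C7-C1, 0.76. C1-C2 has covered 62% of the way to its product bond order at the transition state, while C7-C1 has covered 21% of the way to its product bond order. C2-N5 has covered 71% of the way to its product bond order, and the three forming and breaking bonds have made 51% of their change in bond order on average. At the transition state, C2-N5 is further along than C7-C1. C1-C2 is further along than C7-C1 at the transition state.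

Next comes the course of the reaction coordinate. Along the path C2-N5 changes before C7-C1, and the path runs in one stage. The step shows a synchronicity of 0.70 at the transition state. That leaves the placing of the saddle point on the path. The blind forecast that the transition state would be central holds: the saddle point is central.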